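`C[N:9]1[C:6](=[O:5])[C:4](=O)[CH:8]=[C:2]1C(F)(F)F>>C/[N:9]=[C:2](\C(F)(F)F)[CH:8]=[C:4]=O.[C-:6]#[O+:5]`

`CC(C)(C)[C:2]1=[CH:8][C:4](=O)[C:6](=[O:5])[N:9]1C>>CC(C)(C)/[C:2](=[N:9]\C)[CH:8]=[C:4]=O.[C-:6]#[O+:5]`

The pair shown is made of two reactions of a single class: from left to right as drawn, a loss of carbon monoxide from a pyrrole-2,3-dione to an imidoylketene each time.

One group separates the two structures: the trifluoromethyl member carries a trifluoromethyl group on C2, and the tert-butyl member carries a tert-butyl group there. The left-hand side of each reaction is one molecule with a five-membered ring. Going round that ring, the atoms run N9, C6, C4, C8, C2, with a carbonyl oxygen on C6 and another on C4. The right-hand side of each is two molecules: an open-chain imidoylketene and carbon monoxide. In both members, N9-C6 breaks and C6-C4 breaks, and the ring is gone. C6 and O5 make up the carbon monoxide, and C6-O5 rises to a triple bond. In the open chain, N9-C2 rises to a double bond, C4-C8 rises to a double bond, and C8-C2 drops to a single bond. The changed group stands on C2 on both sides of each reaction. C2 is itself an atom whose bonds change, at N9-C2 and C8-C2, and it is next to N9, one end of the broken N9-C6. C6 and C4, the two ends of the broken C6-C4, each lie two bonds from C2.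

The four numbers rest on the structures optimised in the gas phase; the four reaction energies are electronic energies, computed at B3LYP-D3(BJ)/def2-SVP; both reaction energies are defined alike: the difference between the separate, relaxed molecules of the two sides, with the left-hand side subtracted; two reaction energies within 1.0 kcal/mol of each other are too close to call; otherwise the more negative one is named as the lower.

The trifluoromethyl member's reaction energy in the gas phase amounts to 38.6 kcal/mol, the tert-butyl member's to 44.9 kcal/mol: the trifluoromethyl member is lower in reaction energy by 6.3 kcal/mol.

The trifluoromethyl member has a reaction energy of 41.9 kcal/mol in a conductor-like polarizable continuum model of acetonitrile, the tert-butyl member one of 49.6 kcal/mol, so that the trifluoromethyl member lies 7.7 kcal/mol lower.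

Subtracting the trifluoromethyl member's reaction energy from the tert-butyl member's gives the energy of a formal exchange: the tert-butyl member's reaction forwards, the trifluoromethyl member's backwards.

Putting the conductor-like model of acetonitrile in place of the gas phase shifts the trifluoromethyl member's reaction energy by +3.3 kcal/mol and the tert-butyl member's by +4.7 kcal/mol; the difference was +6.3 kcal/mol and becomes +7.7 kcal/mol: a change of 1.4 kcal/mol.

Within the class (202 counted pairs from 139 reactions), the median shift of a reaction energy is 4.5 kcal/mol in size, the median change of a difference 0.7 kcal/mol; eight in ten differences change by 1.6 kcal/mol or less; of 150 pairs with a lower member in the gas phase, that member is still the lower in the conductor-like model of acetonitrile in 135, the other one in none, and the call is too close in 15; this pair is part of that count.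

Given a further pair from this class, the difference in the gas phase is kept as the estimate in the conductor-like model of acetonitrile, with 1.6 kcal/mol either way covering eight cases out of ten; of the 150 ranked pairs the ranking survives in 135; single reaction energies are shifted at least twice as much, 4.5 kcal/mol against 0.7 kcal/mol in the median; the 1.6 kcal/mol reflects how the differences scatter, not how accurate the continuum model is.

In this pair the difference changes by 1.4 kcal/mol, within the rule's 1.6 kcal/mol; in the gas phase as in the conductor-like model of acetonitrile, the lower reaction energy belongs to the trifluoromethyl member.

How often such an estimate holds was counted on some computed cases of the class; for further cases it may hold less often.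

The gas-phase reaction energies are better taken from ωB97M-V/def2-TZVP, which on the same geometries gives +28.5 kcal/mol for the trifluoromethyl member and +35.2 kcal/mol for the tert-butyl member.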